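`Fc1cc(F)cc(-c2ccc[c:8]([N+:4]#[C-:9])c2)c1`

Question: which bonds change in this step, between which atoms, and what does its barrier come to in two kinds of calculation on one set of geometries?

Answer: an isocyano group sits on the ring carbon C8, and both ring neighbours of C8 bear hydrogen, as drawn in `Fc1cc(F)cc(-c2ccc[c:8]([N+:4]#[C-:9])c2)c1>>Fc1cc(F)cc(-c2ccc[c:8]([C:9]#[N:4])c2)c1`. The step drawn here, read from left to right, is a rearrangement of an isocyanide to a nitrile. In the reactant, N4 is bound to C8 and carries the formal positive charge. C9 is the terminal atom, bound to N4 alone by a triple bond, and it carries the formal negative charge. The ring that holds C8 is a benzene ring with four hydrogens. One ring carbon lies between C8 and the carbon that links this ring by a single bond to a second benzene ring, which places the isocyano group meta to that link. The second ring bears two fluorine atoms, each meta to the link, with a hydrogen on the carbon between them. Two bonds change: C8-N4 breaks and C8-C9 forms. N4 and C9 are joined by a triple bond on both sides of the arrow. New in the product is the bond from C8 to C9, so C9 now bears the ring carbon and N4, while N4 is the terminal atom and bears C9 alone. Neither atom carries a formal charge there. The link between the rings and the two fluorine atoms are drawn alike on both sides, and reactant and product are isomers.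

The geometries come from B3LYP-D3(BJ)/def2-SVP; the barriers, electronic energies in the gas phase, count from the reactant at its lowest located minimum. From B3LYP-D3(BJ)/def2-SVP to B3LYP-D3(BJ)/def2-TZVP this step's barrier goes from 42.2 kcal/mol to 39.3 kcal/mol: by -2.9 kcal/mol. Eight of ten of the 192 steps of its class computed alike show a move between -3.4 kcal/mol and -2.5 kcal/mol, with a median of -2.8 kcal/mol: this step lies inside that span. What to allow for on a next step of this class computed alike: 0.6 kcal/mol around the barrier at B3LYP-D3(BJ)/def2-SVP with the class's median added, as in eight of ten or more of these steps. On this step itself 42.2 kcal/mol with the median added gives 39.4 kcal/mol, 0.1 kcal/mol from the 39.3 kcal/mol at B3LYP-D3(BJ)/def2-TZVP: within that allowance.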